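`C[CH:2]=[N+:8]=[N-:7].CO[C:6](C)=[CH2:1]`

C2 of the diazo compound carries a methyl group and a hydrogen and is bonded to N8, which bears the positive formal charge, while N7 at the far end bears the negative one. C6 of the alkene carries a methoxy group and a methyl group, and C1 is a methylene end. The step is drawn as `C[CH:2]=[N+:8]=[N-:7].CO[C:6](C)=[CH2:1]>>CO[C@:6]1(C)[C@H:2](C)[N:8]=[N:7][CH2:1]1`.

What must change? C2-C6 forms and N7-C1 forms, so a ring of five atoms closes. C2-N8 drops to a single bond, and C6-C1 drops to a single bond. The step drawn here, read from left to right, is a 1,3-dipolar cycloaddition of a diazo compound to an alkene.

How high is the saddle point on the way to this ring? Unless something else is named, barriers are counted from the separated molecules and given in electronic energy, in the gas phase, at ωB97M-V/def2-TZVP//B3LYP-D3(BJ)/def2-SVP. The calculation arrives at a barrier of 21.3 kcal/mol at ωB97M-V/def2-TZVP//B3LYP-D3(BJ)/def2-SVP in the gas phase, in electronic energy, above the separated molecules.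

Where does that count start? The separated molecules are one zero. With a second starting point, the same saddle point has a barrier of 25.1 kcal/mol at ωB97M-V/def2-TZVP//B3LYP-D3(BJ)/def2-SVP in the gas phase, in electronic energy, above the complex of the two partners. All these structures were optimised at B3LYP-D3(BJ)/def2-SVP, and the two zeros can be compared at that level too. How far apart do they lie there? Counted from the complex of the two partners the barrier in electronic energy at B3LYP-D3(BJ)/def2-SVP in the gas phase is 5.5 kcal/mol higher than counted from the separated molecules. One caution: in a basis of this size each partner borrows the other's basis functions once the two are close, which lowers the complex and the transition state by a few kcal/mol against the separated molecules (basis-set superposition).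

Now the level of theory. Four levels share one set of structures, and what does each make of the barrier? The barrier in electronic energy above the separated molecules in the gas phase, always with the saddle point and the minima on both sides as optimised at B3LYP-D3(BJ)/def2-SVP, comes to 17.3 kcal/mol at B3LYP-D3(BJ)/def2-SVP, 18.2 kcal/mol at M06-2X/6-31G(d), 19.3 kcal/mol at PBE0-D3(BJ)/def2-TZVP and 21.3 kcal/mol at ωB97M-V/def2-TZVP. How does a new level stand against the level of the geometries? For one pair, in electronic energy in the gas phase, the change from B3LYP-D3(BJ)/def2-SVP to M06-2X/6-31G(d)//B3LYP-D3(BJ)/def2-SVP moves the barrier, counted from the separated molecules, by 0.9 kcal/mol: the two values count as about the same. A second comparison starts from the same place: in electronic energy in the gas phase, the change from B3LYP-D3(BJ)/def2-SVP to PBE0-D3(BJ)/def2-TZVP//B3LYP-D3(BJ)/def2-SVP raises the barrier, counted from the separated molecules, by 2.0 kcal/mol.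

What does a continuum around the reacting molecules do to the barrier? The barrier, counted from the separated molecules, moves by 1.0 kcal/mol on the way from the gas phase into a conductor-like polarizable continuum model of acetonitrile, at B3LYP-D3(BJ)/def2-SVP, in electronic energy: the two values count as about the same. With the other model of that solvent, the barrier, counted from the separated molecules, moves by 0.5 kcal/mol on the way from the gas phase into the SMD (solvation model based on density) continuum model of acetonitrile, at B3LYP-D3(BJ)/def2-SVP, in electronic energy: the two values count as about the same. Turning to the second solvent, the barrier, counted from the separated molecules, moves by 0.6 kcal/mol on the way from the gas phase into a conductor-like polarizable continuum model of toluene, at B3LYP-D3(BJ)/def2-SVP, in electronic energy: the two values count as about the same. With its other model, the barrier, counted from the separated molecules, moves by 0.4 kcal/mol on the way from the gas phase into the SMD (solvation model based on density) continuum model of toluene, at B3LYP-D3(BJ)/def2-SVP, in electronic energy: the two values count as about the same.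

Where does the step lead? The closed ring comes with a reaction energy of -22.1 kcal/mol at B3LYP-D3(BJ)/def2-SVP in the gas phase, in electronic energy, between the minima at the two ends of the path. The same path carries a reaction energy of -30.1 kcal/mol at ωB97M-V/def2-TZVP//B3LYP-D3(BJ)/def2-SVP in the gas phase, in electronic energy, between the minima at the two ends of the path.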